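How high is the barrier for the addition of `[N-:9]=[N+:2]=[N:7]c1ccc(C(F)(F)F)cc1` to `C[C:4]#[C:8]Br`, and how far does that number differ from level to level?

The azide is attached to the aryl ring through N7, and that ring carries the trifluoromethyl group para to N7. N2 is the central nitrogen of the azide, and N9 is its terminal nitrogen, which bears no substituent. On the alkyne, C8 bears the bromine and C4 the methyl group. The new bonds are N7-C8 and N9-C4: the nitrogen with the aryl ring joins the carbon with the bromine, and the terminal nitrogen joins the carbon with the methyl group. With labels, the step is `FC(F)(F)c1ccc([N:7]=[N+:2]=[N-:9])cc1.C[C:4]#[C:8]Br>>C[c:4]1[n:9][n:2][n:7](-c2ccc(C(F)(F)F)cc2)[c:8]1Br`. The product is a five-membered ring of N7, N2, N9, C4 and C8.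

The saddle point and the minima on both sides were optimised at B3LYP-D3(BJ)/def2-SVP, and every other level here is a single point on those structures. How high is the saddle point at the level of the optimisation? What does each other level give for the barrier and for the reaction energy?

Barriers are counted from the separated molecules; unless something else is named they are given in electronic energy, in the gas phase, at B3LYP-D3(BJ)/def2-SVP. For this step the calculation finds a 15.4 kcal/mol barrier in electronic energy above the separated molecules at B3LYP-D3(BJ)/def2-SVP in the gas phase. The whole step comes out with a reaction energy of -70.1 kcal/mol in electronic energy between the separate, relaxed molecules of the two sides at B3LYP-D3(BJ)/def2-SVP in the gas phase.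

The next single point comes to a 22.6 kcal/mol barrier in electronic energy above the separated molecules at B3LYP/def2-SVP//B3LYP-D3(BJ)/def2-SVP in the gas phase. Its value for the whole step is a reaction energy of -62.1 kcal/mol in electronic energy between the separate, relaxed molecules of the two sides at B3LYP/def2-SVP//B3LYP-D3(BJ)/def2-SVP in the gas phase. What does the dispersion term contribute at the level of the optimisation? At B3LYP-D3(BJ)/def2-SVP, in electronic energy, the D3(BJ) dispersion term lowers the barrier, counted from the separated molecules, by 7.2 kcal/mol.

Now comes a pair of levels that differ in basis set. The first of the pair yields a 20.2 kcal/mol barrier in electronic energy above the separated molecules at M06-2X/6-31G(d)//B3LYP-D3(BJ)/def2-SVP in the gas phase. For the whole step it yields a reaction energy of -75.0 kcal/mol in electronic energy between the separate, relaxed molecules of the two sides at M06-2X/6-31G(d)//B3LYP-D3(BJ)/def2-SVP in the gas phase. Going from B3LYP-D3(BJ)/def2-SVP to M06-2X/6-31G(d)//B3LYP-D3(BJ)/def2-SVP, in electronic energy in the gas phase, raises the barrier, counted from the separated molecules, by 4.8 kcal/mol. The second of the pair yields a 24.5 kcal/mol barrier in electronic energy above the separated molecules at M06-2X/def2-TZVP//B3LYP-D3(BJ)/def2-SVP in the gas phase. Its figure for the whole step is a reaction energy of -66.4 kcal/mol in electronic energy between the separate, relaxed molecules of the two sides at M06-2X/def2-TZVP//B3LYP-D3(BJ)/def2-SVP in the gas phase. Going from B3LYP-D3(BJ)/def2-SVP to M06-2X/def2-TZVP//B3LYP-D3(BJ)/def2-SVP, in electronic energy in the gas phase, raises the barrier, counted from the separated molecules, by 9.1 kcal/mol.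

Two further levels remain. One of them has a 21.4 kcal/mol barrier in electronic energy above the separated molecules at ωB97M-V/def2-TZVP//B3LYP-D3(BJ)/def2-SVP in the gas phase. Over the whole step it has a reaction energy of -71.5 kcal/mol in electronic energy between the separate, relaxed molecules of the two sides at ωB97M-V/def2-TZVP//B3LYP-D3(BJ)/def2-SVP in the gas phase. Going from B3LYP-D3(BJ)/def2-SVP to ωB97M-V/def2-TZVP//B3LYP-D3(BJ)/def2-SVP, in electronic energy in the gas phase, raises the barrier, counted from the separated molecules, by 6.0 kcal/mol. The other has a 24.0 kcal/mol barrier in electronic energy above the separated molecules at ωB97X-D/def2-TZVP//B3LYP-D3(BJ)/def2-SVP in the gas phase. Over the whole step it has a reaction energy of -69.0 kcal/mol in electronic energy between the separate, relaxed molecules of the two sides at ωB97X-D/def2-TZVP//B3LYP-D3(BJ)/def2-SVP in the gas phase. Going from B3LYP-D3(BJ)/def2-SVP to ωB97X-D/def2-TZVP//B3LYP-D3(BJ)/def2-SVP, in electronic energy in the gas phase, raises the barrier, counted from the separated molecules, by 8.6 kcal/mol.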